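I want the drawing in front of me: `CC(C)[C:2]#[N+:5][O-:4].COC[CH:1]=[S:8]>>COC[C@@H:1]1[O:4][N:5]=[C:2](C(C)C)[S:8]1`. Only these two partners appear in it, with no catalyst or additive. On the left-hand partner an isopropyl group sits on C2, and C2 is tied to N5, which carries the formal plus charge and holds O4, which carries the formal minus charge. On the other partner, C1 carries one hydrogen and a methoxymethyl group, and S8 is attached to C1 with nothing else on it. So the isopropyl group stands right on one reacting carbon and the ether side chain right on the other, with the oxygen of that chain one carbon removed from C1.

As drawn, from left to right, this step is a 1,3-dipolar cycloaddition of a nitrile oxide to a thiocarbonyl group.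

Reading across the arrow, two bonds form: C2-S8 joins the carbon of the nitrile oxide to the sulfur, and O4-C1 joins its oxygen to the thiocarbonyl carbon. S8-C1 drops to a single bond. C2-N5 is drawn triple on the left and double on the right, and N5-O4 is drawn single on both sides. The product is a five-membered ring holding oxygen, nitrogen, sulfur and two carbons, with no formal charges. The isopropyl group and the methoxymethyl group come through the drawing untouched.

Now the terms for the numbers. What follows is electronic energy at B3LYP-D3(BJ)/def2-SVP in the gas phase, with each barrier counted from the complex of the two partners, wherever nothing else is named. Bond orders are Wiberg bond orders in the IAO basis.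

Where does the transition state lie on the way from the two partners to the ring? 36% of the stretch of the path in which the bonds change lies before the transition state. Judged by how far the bond changes have come at the transition state, 24% on average (under 40% early, over 60% late), the transition state is early; the per cent of the stretch says where it lies on the way, which is another measure.

How high is the barrier to reach it? The calculation gives a barrier that comes to 5.5 kcal/mol in electronic energy above the complex of the two partners at B3LYP-D3(BJ)/def2-SVP in the gas phase. Right beside it stands a barrier that comes to 7.0 kcal/mol in electronic energy above the complex of the two partners at ωB97M-V/def2-TZVP//B3LYP-D3(BJ)/def2-SVP in the gas phase.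

Along the path the bonds change in one stage. The pairs to watch are C2 with S8 and O4 with C1. 52% of the way along the stretch of the path in which the bonds change, the electronic energy at B3LYP-D3(BJ)/def2-SVP in the gas phase lies 3.0 kcal/mol above the complex of the two partners; C2-S8 measures 2.31 Å (bond order 0.47), O4-C1 measures 2.10 Å (0.41).

Stay with C2-S8 and O4-C1. 98% of the way along that stretch, the energy lies at -30.4 kcal/mol; C2-S8 measures 1.89 Å (bond order 0.96), O4-C1 measures 1.48 Å (0.90).

The point at 98% of that stretch is not the path's end: its energy stands 5.9 kcal/mol above the minimum at the product end of the path. The step comes with a -36.3 kcal/mol reaction energy in electronic energy between the minima at the two ends of the path at B3LYP-D3(BJ)/def2-SVP in the gas phase. For steps much like this one the more reliable ωB97M-V/def2-TZVP puts the reaction energy about 8 kcal/mol lower than B3LYP-D3(BJ)/def2-SVP does, which would make it about -44 kcal/mol for this step.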